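A: How high is the barrier in this carbamate?

B: Begin with the drawing, which serves for both start and end. `[C@H]12C[C@](O)(CC[C@@H]2[CH2:1][N:5]([C:4](=[O:2])[O:6][CH3:3])[CH2:7]1)C#Cc1cc(C)ccc1` N5 sits in a five-membered ring and is bonded to the ring carbons C1 and C7 and to the carbonyl carbon C4. C4 holds the carbonyl oxygen O2 and the methoxy oxygen O6, and O6 carries the methyl carbon C3. The five-membered ring is fused to a six-membered carbon ring, and one carbon of that ring bears a hydroxyl group and an alkyne leading to a methylphenyl ring.

A: Which bond is the moving part?

B: C4-N5, between the carbonyl carbon and the ring nitrogen. What happens here is a turn about the bond from carbon to nitrogen in a carbamate.

A: Where do the figures come from?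

B: OrbMol v2 (a neural network potential) provided the coordinates and energies.

A: Tell me the forecast before the figures.

B: The forecaster, holding only the drawing and the motion, saw the nitrogen lone pair donating into the carbonyl and took the barrier to be essentially the resonance lost on turning. The forecaster reasoned that the methoxy oxygen O6 competed for the same carbonyl, which placed the barrier below that of an amide. The forecaster also thought that the five-membered ring held C1 and C7 back and made N5 a good donor, lifting the barrier a little above that of an open-chain analogue, while the gas phase, with nothing around the molecule to stabilise the polar form, took a little away. C1 and C7 looked almost equivalent to the forecaster, and the fused ring and the distant aromatic group seemed too remote to matter, so start and end were judged almost equal in energy. At the saddle the forecaster pictured N5 turning pyramidal, with its lone pair perpendicular to the carbonyl system, and supposed that the path took the lower of two possible saddles. The forecaster finally expected the axis to stretch as its double-bond character disappeared.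

A: And how high did the barrier turn out?

B: The measure is gas-phase electronic energy, from the starting minimum, unless noted. The turn costs a climb of 14.4 kcal/mol in electronic energy to the saddle point and carries a free energy barrier of 16.4 kcal/mol at 298 K (low modes treated after Grimme). The barrier comes from one initial conformer. The forecast of 15.5 kcal/mol for the barrier in electronic energy ended up 1.1 kcal/mol too high.

A: What standard stands behind those energies?

B: The potential imitates ωB97M-V with def2-TZVPD.

A: How do the two ends compare?

B: The end minus the start comes to 0.0 kcal/mol in electronic energy, and the two count as level. In free energy at 298 K, the end minus the start is 0.0 kcal/mol.

A: Where do the ring carbons go during the turn?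

B: In the form it leaves C7 stands on the side of O2, and in the form it reaches C1 does. The torsion angle O2-C4-N5-C1 is about 175° in the form it leaves, 60° at the saddle point and about 5° in the form it reaches. At the transition state the dihedral angle O2-C4-N5-C7 comes to -55°; it is about 5° in the form it leaves and about 180° in the form it reaches. At the transition state C7 and C1 straddle the carbonyl plane and lean toward O2.

A: What happens along the axis?

B: C4-N5 runs from 1.35 Å through 1.42 Å at the saddle to 1.35 Å. The guess for the axis at the transition state, 1.44 Å, proved 0.02 Å too long.

A: And the atoms around it?

B: The angle sum at N5 goes from 360° in the form it leaves to about 325° at the saddle and to 360° in the form it reaches. C4-O6 passes from 1.35 Å through 1.33 Å at the saddle point to 1.35 Å. C4-O2 is 1.21 Å at all three points. The tilt about O6-C4, counted from flat, is about 0° at all three points.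

A: Does the bond have another way to turn?

B: Only one of the two paths over the top was computed.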